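`C/[N:4]=[CH:5]/[CH:9]=[C:8](/CC#N)[O:3][C:1](C)=O>>C[N:4](/[CH:5]=[CH:9]\[C:8](CC#N)=[O:3])[C:1](C)=O`

`C/[N:4]=[CH:5]/[CH:9]=[C:8](/c1cccc(F)c1)[O:3][C:1](C)=O>>C[N:4](/[CH:5]=[CH:9]\[C:8](c1cccc(F)c1)=[O:3])[C:1](C)=O`

The two reactions shown share their class: either one, taken from left to right as drawn, is a 1,5-shift of an acyl group from oxygen to nitrogen.

Both reactions share one chain of atoms, N4, C5, C9, C8 and O3, with a methyl group on N4 and an acetyl group whose carbonyl carbon is C1. On the left-hand side of each stands a single open-chain molecule: N4 is doubly bonded to C5, C9 is doubly bonded to C8, and O3 links C8 to C1 as the single-bonded oxygen of an ester. On the right-hand side stands a single open-chain molecule as well, with C1 on N4 as the carbonyl carbon of an amide and O3 as a ketone oxygen on C8. The right-hand side has the bond N4-C1, which the left-hand side lacks, and O3-C1 is gone. As drawn, C5-C9 rises to a double bond, C8-O3 rises to a double bond, N4-C5 drops to a single bond and C9-C8 drops to a single bond. The one group that is changed stands on C8 on each side, an atom whose bonds change. In the cyanomethyl member a methylene carbon is bonded to C8 and carries the cyano group. In the 3-fluorophenyl member a ring carbon is bonded to C8, and the fluorine is on the ring, meta to that carbon. On each side, the attached carbon is next to C8, two bonds from O3 and from C9, and four bonds from N4.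

Which member has the lower, that is the more negative, reaction energy is said only for differences above 1.0 kcal/mol; only the kind of energy changes; level and medium stay B3LYP-D3(BJ)/def2-SVP and the gas phase; either member's reaction energy is a difference between the reactant and the product, each at its lowest located minimum: right-hand side less left-hand side; the structures of reactants and products were optimised once, at B3LYP-D3(BJ)/def2-SVP, and their harmonic frequencies come from that level too; free energy is meant at 298.15 K, with each molecule as an ideal gas at 1 atm. The cyanomethyl member's reaction energy in electronic energy amounts to -12.5 kcal/mol, the 3-fluorophenyl member's to -12.4 kcal/mol: a difference of 0.1 kcal/mol, too close to call. Taken in free energy, the reaction energy is -11.3 kcal/mol in the cyanomethyl member's case and -10.0 kcal/mol in the 3-fluorophenyl member's: the cyanomethyl member is lower in reaction energy by 1.3 kcal/mol. Run the 3-fluorophenyl member's reaction forwards and the cyanomethyl member's backwards, on paper: the energy of that exchange is the 3-fluorophenyl member's reaction energy less the cyanomethyl member's. The cyanomethyl member's reaction energy shifts by +1.2 kcal/mol between electronic energy and free energy; the 3-fluorophenyl member's shifts by +2.4 kcal/mol; the difference reads +0.1 kcal/mol in electronic energy and +1.3 kcal/mol in free energy and so changes by 1.2 kcal/mol. For 168 pairs from 147 reactions of the class, 0.6 kcal/mol is the median size of a difference's change, 1.5 kcal/mol that of a reaction energy's shift; in eight pairs out of ten the change is 1.1 kcal/mol or less; for the 107 pairs that can be ranked in electronic energy, the ranking in free energy is the same in 98, reversed in none and too close to call in 9; this pair was itself counted. If the pair is a new one of this class, the difference in free energy can be put equal to the one in electronic energy, a rule that is off by 1.1 kcal/mol or less eight times out of ten; in 98 of the 107 ranked pairs the lower member stays the same; single reaction energies are shifted at least twice as much, 1.5 kcal/mol against 0.6 kcal/mol in the median; the counts compare one setting with the other and give no verdict on the harmonic treatment. This pair's own difference changes by 1.2 kcal/mol between the two settings, outside the rule's 1.1 kcal/mol; in electronic energy no lower member can be named, while in free energy the cyanomethyl member lies lower.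

How often such an estimate holds was counted on some computed cases of the class; for further cases it may hold less often.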